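`COc1ccc([CH:8]=[N+:2]=[N-:1])cc1.FC(F)(F)[C:4]#[CH:6]`

The ring of atoms in which the bonds change, five reacting atoms at the saddle point, is made up of C8, N2, N1, C6 and C4 in the reaction `COc1ccc([CH:8]=[N+:2]=[N-:1])cc1.FC(F)(F)[C:4]#[CH:6]>>COc1ccc([C@H:8]2[N:2]=[N:1][CH:6]=[C:4]2C(F)(F)F)cc1`. The step drawn here, read from left to right, is a 1,3-dipolar cycloaddition of a diazo compound to an alkyne. The diazo compound is `COc1ccc([CH:8]=[N+:2]=[N-:1])cc1`, and it supplies three of the reacting atoms. Its carbon C8 bears one hydrogen and a benzene ring, and a methoxy group stands on that ring in the para position relative to C8. C8 is joined to N2 by a double bond, and N2 is joined to the terminal nitrogen N1 by a second double bond. As drawn, N2 carries a positive formal charge and N1 a negative one, and the molecule as a whole is neutral. The alkyne is `[CH:6]#[C:4]C(F)(F)F`, and it supplies the remaining two reacting atoms, joined by the triple bond C4-C6. C4 bears a trifluoromethyl group, and the terminal carbon C6 bears one hydrogen. Two bonds form between the partners. The new bond C8-C4 links the diazo carbon to the alkyne carbon with the trifluoromethyl group, and the new bond N1-C6 links the terminal nitrogen to the alkyne carbon with the hydrogen. C8-N2 drops to a single bond, and C4-C6 drops to a double bond. N2-N1 is drawn as a double bond on both sides of the reaction. The product, `COc1ccc([C@H:8]2[N:2]=[N:1][CH:6]=[C:4]2C(F)(F)F)cc1`, holds a new five-membered ring of three carbons and two nitrogens. In it C8 bears a hydrogen, the methoxy-substituted benzene ring, N2 and C4, and it is drawn as a stereocentre. C4 keeps the trifluoromethyl group, C6 keeps its hydrogen and now bears N1, and neither nitrogen carries a formal charge. Counted from the separated molecules; in this class two molecules meet at the saddle point; all at B3LYP-D3(BJ)/def2-SVP, geometries and harmonic frequencies too, as ideal gases at 298.15 K and 1 atm each. From electronic to Gibbs free energy a barrier adds three changes: zero-point energy, thermal enthalpy, and entropy times minus the temperature. The barrier goes from 5.4 kcal/mol in electronic energy to 18.2 kcal/mol in free energy: by +12.8 kcal/mol. By itself the entropy term is +12.3 kcal/mol: two molecules that moved freely are one unit at the saddle point, and that motion is now vibration. In the 227 reactions counted for this class the median correction is +12.8 kcal/mol, four in five from +11.6 kcal/mol to +14.4 kcal/mol; here it lies inside that range. For a further reaction of the class: its electronic barrier plus 12.8 kcal/mol, margin 1.6 kcal/mol: enough in at least four of five counted reactions. For this reaction the sum is 18.2 kcal/mol, the computed barrier 18.2 kcal/mol: a gap of 0.0 kcal/mol, inside the margin.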